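The bonds to be made and broken carry their atom labels in the reaction as drawn: `C[Si](C)(C)[c:8]1[cH:4][cH:1]oc(=O)[cH:9]1.Br[C:3]#[CH:6]>>C[Si](C)(C)[C:8]1=[CH:4][C@H:1]2OC(=O)[C@@H:9]1[C:3](Br)=[CH:6]2`. The step drawn here, read from left to right, is a Diels-Alder reaction of a 2-pyrone with an alkyne. Two bonds have to be made, C9-C3 and C1-C6, and neither molecule has a bond that must break outright. Four further bonds change their order.

The pyrone `C[Si](C)(C)[c:8]1[cH:4][cH:1]oc(=O)[cH:9]1` is a six-membered ring of five carbons and one oxygen. Its ring oxygen is bonded to C1 and to the carbonyl carbon, and that carbonyl carbon is bonded to C9. Drawn with localised bonds, the ring has double bonds at C9-C8 and C4-C1, with the single bond C8-C4 between them, and C9 and C1 are the two ends of this diene. C8 bears the trimethylsilyl group; C9, C4 and C1 each bear a hydrogen. The alkyne `[CH:6]#[C:3]Br` has two carbons joined by the triple bond C3-C6: C3 bears the bromine and C6 a hydrogen.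

C9-C3 forms at the bromine end of the alkyne, and C1-C6 forms at its hydrogen end. In the same step, C9-C8 drops to a single bond, C4-C1 drops to a single bond, C8-C4 rises to a double bond and C3-C6 drops to a double bond.

The product `C[Si](C)(C)[C:8]1=[CH:4][C@@H:1]2[CH:6]=[C:3](Br)[C@H:9]1C(=O)O2` holds a new six-membered carbocycle of C9, C8, C4, C1, C6 and C3, and the ring oxygen and the carbonyl carbon now form a lactone bridge between C1 and C9. The trimethylsilyl group remains on C8 and the bromine on C3, each now on a carbon of a double bond.

Counted from the separated molecules; in this class two molecules meet at the saddle point; all at B3LYP-D3(BJ)/def2-SVP in the gas phase, the geometries and harmonic frequencies too. Zero-point energy is what a molecule's vibrations keep at absolute zero; a barrier takes in its change from starting point to saddle point. In electronic energy 17.2 kcal/mol, with zero-point energy 17.8 kcal/mol: this reaction's correction comes to +0.6 kcal/mol. Over 157 counted reactions of the class: a median of +0.7 kcal/mol, +0.5 kcal/mol to +1.0 kcal/mol for four in five. Adding 0.7 kcal/mol to the electronic barrier of each of these reactions gave the one with zero-point energy to within 0.3 kcal/mol in at least four cases in five: the margin to keep. Here: 17.9 kcal/mol by the sum, 17.8 kcal/mol by the calculation: 0.1 kcal/mol apart, inside the margin.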